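Let us start with what is drawn in `CN(C)[C:4]([S:1][CH2:8][CH:6]=[CH2:2])=[CH2:9]`. C4 carries three things: the dimethylamino group, the sulfur S1, and the terminal methylene C9 through a double bond. S1 is joined to the allyl methylene C8, which leads on to C6 and the terminal methylene C2. Count along C9, C4, S1, C8, C6, C2 and we have six atoms in a row, with the two ends free to meet. In the product `CN(C)[C:4](=[S:1])[CH2:9][CH2:2][CH:6]=[CH2:8]` the new bond C9-C2 forms and S1-C8 breaks. C4-S1 rises to a double bond, C8-C6 rises to a double bond, C9-C4 drops to a single bond, and C6-C2 drops to a single bond. At the transition state the reacting atoms form a ring of six atoms, a chair.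

Before any number, what would one expect? The forecaster reasoned that the bond from sulfur to the allyl carbon would be weak and cheap to break. It reasoned that the amino group should push electron density toward the methylene end and should ease the bond-forming side. The barrier was therefore expected to lie under that of the oxygen analogues. For the reaction energy, the forecaster argued that a carbon-sulfur double bond would give a smaller driving force than a carbonyl group, but that donation from nitrogen into the thioamide should stabilise the product.

Now we need an energy, and a convention for it: unless something else is named, an energy here is an electronic energy at ωB97M-V/def2-TZVP on geometries from B3LYP-D3(BJ)/def2-SVP in the gas phase, and a barrier is counted from the reactant at its lowest located minimum. For this chair we get a barrier in electronic energy above the reactant at its lowest located minimum at ωB97M-V/def2-TZVP//B3LYP-D3(BJ)/def2-SVP in the gas phase that comes to 24.3 kcal/mol. On the height of that climb, the blind forecast of 21.0 kcal/mol for the barrier in electronic energy above the reactant at its lowest located minimum at ωB97M-V/def2-TZVP//B3LYP-D3(BJ)/def2-SVP in the gas phase lies 3.3 kcal/mol under the calculated value. Across the step as a whole the computed result is a reaction energy of -16.8 kcal/mol in electronic energy between the separate, relaxed molecules of the two sides at ωB97M-V/def2-TZVP//B3LYP-D3(BJ)/def2-SVP in the gas phase. The blind forecast of -12.0 kcal/mol for the reaction energy in electronic energy between the separate, relaxed molecules of the two sides at ωB97M-V/def2-TZVP//B3LYP-D3(BJ)/def2-SVP in the gas phase lies 4.8 kcal/mol over the calculated value.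

One saddle point, then, and which other numbers can we write beside it? Keeping the geometries as they are, the barrier in electronic energy above the reactant at its lowest located minimum in the gas phase, always with the saddle point and the minima on both sides as optimised at B3LYP-D3(BJ)/def2-SVP, comes to 17.4 kcal/mol at B3LYP-D3(BJ)/def2-SVP, 16.5 kcal/mol at B3LYP-D3(BJ)/6-31G(d), 22.5 kcal/mol at M06-2X/def2-TZVP, 19.4 kcal/mol at PBE0-D3(BJ)/def2-TZVP and 24.3 kcal/mol at ωB97M-V/def2-TZVP. We take the shifts one at a time. With the other small basis, set against B3LYP-D3(BJ)/def2-SVP, B3LYP-D3(BJ)/6-31G(d)//B3LYP-D3(BJ)/def2-SVP moves the barrier, counted from the reactant at its lowest located minimum, by 0.9 kcal/mol, which counts as about the same, both in electronic energy in the gas phase. Next on the board, set against B3LYP-D3(BJ)/def2-SVP, PBE0-D3(BJ)/def2-TZVP//B3LYP-D3(BJ)/def2-SVP raises the barrier, counted from the reactant at its lowest located minimum, by 2.0 kcal/mol, both in electronic energy in the gas phase. And then set against B3LYP-D3(BJ)/def2-SVP, M06-2X/def2-TZVP//B3LYP-D3(BJ)/def2-SVP raises the barrier, counted from the reactant at its lowest located minimum, by 5.2 kcal/mol, both in electronic energy in the gas phase.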